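The question is how the step `C[C:3](=[O:6])[N:8](c1cc(F)cc(F)c1)[SiH3:2]>>C/[C:3]([O:6][SiH3:2])=[N:8]\c1cc(F)cc(F)c1` runs along its path, which bonds change on the way and how high its barrier stands.

The answer starts at N8, which in the reactant carries three groups: the silyl group with Si2, a phenyl ring with two fluorine atoms, and the carbonyl carbon C3. C3 bears a methyl group and the double-bonded O6, so O6 sits next to N8 across C3. On the right of the arrow, Si2 stands on O6, and the methyl group and the ring are still in place on C3 and N8. Si2-O6 forms and Si2-N8 breaks. As drawn, N8-C3 rises to a double bond and C3-O6 drops to a single bond.

The step drawn here, read from left to right, is a 1,3-shift of a silyl group from nitrogen to oxygen.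

From these structures alone, the forecaster pictured silicon bridging N8 and O6 in a pentacoordinate-like transition state. The forecaster reasoned that silicon would tolerate this bridging geometry well, and it concluded that the barrier would be held in check on that account. The forecaster reasoned that silicon would lean toward the oxygen lone pair before the bond to nitrogen lengthened appreciably, so that Si2-O6 would change first. The transition state should be central, with silicon nearly symmetric between the two heteroatoms. The path was expected to run as a single concerted stage with no intermediate shelf.

Now to the calculation. The setting, unless another is named: electronic energy, B3LYP-D3(BJ)/def2-SVP, the gas phase, with a barrier measured from the minimum at the reactant end of the path. The charges are IAO charges and the bond orders are of Wiberg's kind, in the IAO basis.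

The two bonds to follow along the path are those of Si2, to O6 and to N8. 25% of the way along the stretch of the path in which the bonds change, the electronic energy at B3LYP-D3(BJ)/def2-SVP in the gas phase lies 7.1 kcal/mol above the minimum at the reactant end of the path; Si2-O6 measures 2.12 Å (bond order 0.25), Si2-N8 measures 1.91 Å (0.65).

Where does the transition state lie? The transition state is reached at 43% of the stretch of the path in which the bonds change. The blind forecast that the transition state would be central holds: early or late is judged here by the bond orders: on average the two forming and breaking bonds have come 52% of their way at the transition state (early under 40%, late over 60%), which makes it central; the place on the way, in per cent of the stretch, is a second measure.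

Do Si2-O6 and Si2-N8 change together or one after the other? Si2-O6 reaches half of its change at 39% of the stretch of the path in which the bonds change, and Si2-N8 reaches half of its change at 46% of that stretch. The blind forecast that Si2-O6 would change before Si2-N8 along the path has the numbers leaning its way: they put Si2-O6 ahead, though not by enough on every measure for a firm call.

As for the shape of the path, the forecast that the path would run in one stage holds: along the path the bonds change in one stage.

How high is the barrier? The triple-zeta single points give a barrier of 10.4 kcal/mol above the minimum at the reactant end of the path, in electronic energy at ωB97M-V/def2-TZVP//B3LYP-D3(BJ)/def2-SVP in the gas phase. The path's own barrier comes out as a barrier of 11.8 kcal/mol above the minimum at the reactant end of the path, in electronic energy at B3LYP-D3(BJ)/def2-SVP in the gas phase. The blind forecast of 24.0 kcal/mol for the barrier in electronic energy above the minimum at the reactant end of the path at B3LYP-D3(BJ)/def2-SVP in the gas phase lies 12.2 kcal/mol over the calculated value.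

The last look goes to Si2 once more, with its bonds to O6 and N8. 99% of the way along the stretch of the path in which the bonds change, the electronic energy at B3LYP-D3(BJ)/def2-SVP in the gas phase lies 3.6 kcal/mol above the minimum at the reactant end of the path; Si2-O6 measures 1.74 Å (bond order 0.70), Si2-N8 measures 2.58 Å (0.11). For the step as a whole, the calculation gives a 1.8 kcal/mol reaction energy between the minima at the two ends of the path, in electronic energy at B3LYP-D3(BJ)/def2-SVP in the gas phase.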